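Student: How would somebody who sees only the two drawn molecules estimate this ring expansion, and how does that estimate compare with the calculation?

Tutor: The forecaster thought at once of an insertion, with the aldehyde's carbon-oxygen unit entering a ring bond of the cyclic ketone. Let me set out the structures before going on with that reasoning. The two molecules are these: partner A is `CC1C[CH:4](C)[C:3]1=O`, which bears C3 and C4, and partner B is `C[CH:8]=[O:1]`, which bears O1 and C8. In the drawn ketone, C3 is the carbonyl carbon of a four-membered ring and C4 is the neighbouring ring carbon that carries a methyl group. In the aldehyde, C8 is the carbonyl carbon and O1 its oxygen. The product `CC1C[CH:4](C)[CH:8](C)[O:1][C:3]1=O` is a six-membered ring in which O1 and C8 stand between C3 and C4. To get there, C4-C3 breaks, C3-O1 forms, and C8-C4 forms.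

Now the reasoning. The forecaster argued that a carbon-carbon single bond and a carbonyl double bond would both have to be disturbed while the new bonds were still poorly developed. It reasoned that opening the small ring should ease the climb, and that the methyl group on C4 should help a little as well. The methyl group on C8 was expected to cost something. The forecaster thought that the gas phase would do nothing for any separation of charge, so the barrier was expected to stay large. For the geometry, the forecaster assumed that the breaking ring bond would show the stretch usual for insertions of this kind. It reasoned that the carbon-oxygen bond would develop ahead of the carbon-carbon bond, so that C8-C4 should still be the longer contact. For the position of the saddle point, the forecaster judged that heat release and heavy bond breaking would pull in opposite directions, and that the transition state should be central.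

Now to the calculation, geometry to begin with. The reacting atoms form a ring of four atoms at the saddle point, and the path runs in one stage. The optimised saddle point has C4-C3 at 2.05 Å at the transition state, against C4-C3 at 1.53 Å at the reactant end of the path. For this breaking bond, the blind forecast of 2.05 Å for C4-C3 at the transition state is exactly the calculated value and counts as a hit. The new carbon-carbon contact appears with C8-C4 at 2.25 Å. The forecast of 2.20 Å for C8-C4 is 0.05 Å shorter than the calculated value and counts as a hit. The third changing bond shows C3-O1 at 1.86 Å.

Then the height of the climb needs a convention: barriers are counted from the separated molecules; unless something else is named they are given in electronic energy, in the gas phase, at M06-2X/def2-TZVP//B3LYP-D3(BJ)/def2-SVP. The geometry level itself yields a barrier of 46.2 kcal/mol in electronic energy above the separated molecules at B3LYP-D3(BJ)/def2-SVP in the gas phase. The refined energy comes out as a barrier of 49.9 kcal/mol in electronic energy above the separated molecules at M06-2X/def2-TZVP//B3LYP-D3(BJ)/def2-SVP in the gas phase. On that number, the blind forecast of 42.0 kcal/mol for the barrier in electronic energy above the separated molecules at M06-2X/def2-TZVP//B3LYP-D3(BJ)/def2-SVP in the gas phase lies 7.9 kcal/mol under the calculated value.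

What remains is how far the bonds have come at the saddle point. A word on terms: by bond order is meant the Wiberg bond order in the IAO basis, by charge the IAO charge, at B3LYP-D3(BJ)/def2-SVP. Bond by bond, C4-C3 has covered 57% of the way to its product bond order at the transition state, while C8-C4 has covered 30% of the way to its product bond order and C3-O1 has covered 32% of the way to its product bond order. Across them, the three forming and breaking bonds have made 40% of their change in bond order on average. As to where the saddle point lies on the path, the blind forecast that the transition state would be central does not hold: the saddle point is early.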